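Let us begin with what the two paths share. We have the same pair of molecules on the board, `C[CH:9]=[N+:8]=[N-:7]` and `C[C:1]#[C:4]C1CCCC1`, and in each path the chain of C9, N8 and N7 adds across the triple bond between C1 and C4. C9 and N7 are the two ends of the chain. C1 carries a methyl group, C4 carries the cyclopentyl ring, and C9 carries a methyl group and one hydrogen. Each path closes a ring of five atoms, with two new bonds in the same step.

The fork lies in which end meets which. Here is one pairing, which we call path 2: `C[CH:9]=[N+:8]=[N-:7].C[C:1]#[C:4]C1CCCC1>>C[C@H:9]1[N:8]=[N:7][C:1](C)=[C:4]1C1CCCC1`. C9-C4 forms and N7-C1 forms, and the cyclopentyl ring ends up on the ring carbon next to C9. Now the other pairing, path 1: `C[CH:9]=[N+:8]=[N-:7].C[C:1]#[C:4]C1CCCC1>>C[C@@H:9]1[N:8]=[N:7][C:4](C2CCCC2)=[C:1]1C`. This time C9-C1 forms and N7-C4 forms, and the cyclopentyl ring ends up on the ring carbon next to N7. In both drawn products C9-N8 drops to a single bond and C1-C4 drops to a double bond.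

What do we want to know? How far have the new bonds come at each transition state? How high is each barrier? And what, if anything, tells the two transition states apart?

Before we read any bond, a word on the measure: the bond orders are of Wiberg's kind, in the IAO basis and the charges are IAO charges, at B3LYP-D3(BJ)/def2-SVP. Take path 2, where the reacting atoms form a ring of five atoms at the saddle point. C9-C4 stands at 29% of its change in bond order at the transition state of path 2, and N7-C1 stands at 22% of its change in bond order. On path 1 the reacting atoms also form a ring of five atoms. C9-C1 stands at 29% of its change in bond order at the transition state of path 1, and N7-C4 stands at 23% of its change in bond order. Placing each saddle point along its own path, the transition state is early in both paths.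

Now the heights. Unless something else is named, barriers are counted from the separated molecules and given in electronic energy, in the gas phase, at ωB97M-V/def2-TZVP//B3LYP-D3(BJ)/def2-SVP. Setting the two paths side by side, the barrier in electronic energy above the separated molecules at ωB97M-V/def2-TZVP//B3LYP-D3(BJ)/def2-SVP in the gas phase on path 1, 17.2 kcal/mol, and that on path 2, 16.8 kcal/mol, are about the same. As a gap, the barrier in electronic energy above the separated molecules at ωB97M-V/def2-TZVP//B3LYP-D3(BJ)/def2-SVP in the gas phase of path 2 and that of path 1 lie 0.4 kcal/mol apart, which counts as about the same. On the fork itself, path 2 and path 1 lie too close to name a winner.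

What do the transition states look like from the inside? We begin with the two chain ends. The two paths are about the same in the charge on C9 and the charge on N7, all at the transition state. The carbons of the former triple bond are where the pairings differ, and we read them one pairing at a time. Where C9 meets C4, we read a charge of -0.10 e on C4 at the transition state of path 2 and a charge of -0.08 e on C1. Where C9 meets C1, we read a charge of -0.09 e on C1 at the transition state of path 1 and a charge of -0.08 e on C4.

Next, the two drawn products against the starting molecules. The reaction energy in electronic energy between the separate, relaxed molecules of the two sides at ωB97M-V/def2-TZVP//B3LYP-D3(BJ)/def2-SVP in the gas phase on path 1, -58.9 kcal/mol, and that on path 2, -57.9 kcal/mol, are about the same. One last look at the barriers: the barrier in electronic energy above the separated molecules at B3LYP-D3(BJ)/def2-SVP in the gas phase on path 1, 14.1 kcal/mol, and that on path 2, 13.7 kcal/mol, are about the same.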